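What does it mean to quote the barrier of this step, when one saddle point can carry several numbers?

Let us start with the drawing: `C/[CH:4]=[CH:5]/[CH:9]=[CH:7]/C#N.CN(C)C(=O)[C:3]#[CH:2]>>CN(C)C(=O)[C:3]1=[CH:2][C@@H:7](C#N)[CH:9]=[CH:5][C@H:4]1C`. On the open chain, C4 carries a methyl group and C7 carries a cyano group, while C5 and C9 lie between them with a hydrogen each. On the alkyne, C3 bears the dimethylamide group through its carbonyl carbon, and C2 bears a hydrogen. Two bonds form, C4-C3 and C7-C2. The product is a ring of six atoms. C5-C9 rises to a double bond, C4-C5 and C9-C7 drop to single bonds, and C3-C2 ends as a double bond.

As drawn, from left to right, this step is a Diels-Alder reaction with an alkyne as the dienophile.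

Turning an acyl group about its bond to the alkyne carbon can give more than one saddle point, and only one of them is given here, so its barrier is not shown to be the lowest; a check of eight reactions of amide, aldehyde, trifluoromethyl ketone and diester alkynes (b3lyp-d3bj with def2-svp, up to five starts each) found two to four, the two lowest about the same in height on six, close on two.

What might the structures alone lead someone to think? One would expect the methyl group on C4 to raise the reactivity of the diene slightly. The forecaster reasoned that the cyano group on C7 would lower the donor character of the diene. The forecaster judged the dimethylamide group to be a mild acceptor. The alkyne was thought to be a poorer dienophile than the matching alkene. The forecaster concluded that the electronic match was poor and that the barrier should sit on the higher side for this class. For the reaction energy, the forecaster expected a downhill step, since a triple bond and a pi bond would turn into two sigma bonds and a ring double bond. It reasoned that conjugation of the new ring double bond with the amide would help further.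

Now we need a convention for the energies. The setting, unless another is named: electronic energy, ωB97M-V/def2-TZVP//B3LYP-D3(BJ)/def2-SVP, the gas phase, with a barrier measured from the separated molecules.

The calculation gives this step a barrier of 17.8 kcal/mol above the separated molecules, in electronic energy at ωB97M-V/def2-TZVP//B3LYP-D3(BJ)/def2-SVP in the gas phase.

The blind forecast of 24.0 kcal/mol for the barrier in electronic energy above the separated molecules at ωB97M-V/def2-TZVP//B3LYP-D3(BJ)/def2-SVP in the gas phase turned out 6.2 kcal/mol too high.

Does the count have to begin there? The step also shows a barrier of 22.3 kcal/mol above the complex of the two partners, in electronic energy at ωB97M-V/def2-TZVP//B3LYP-D3(BJ)/def2-SVP in the gas phase.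

How far apart do the two zeros lie? Counted from the complex of the two partners the barrier in electronic energy at B3LYP-D3(BJ)/def2-SVP in the gas phase is 6.5 kcal/mol higher than counted from the separated molecules. One caution: in a basis of this size each partner borrows the other's basis functions once the two are close, which lowers the complex and the transition state by a few kcal/mol against the separated molecules (basis-set superposition).

Next comes the level of theory. Keeping the structures of the saddle point and of the minima on both sides as B3LYP-D3(BJ)/def2-SVP gave them, the barrier in electronic energy above the separated molecules in the gas phase is 12.2 kcal/mol at B3LYP-D3(BJ)/def2-SVP, 11.6 kcal/mol at B3LYP-D3(BJ)/6-31G(d), 15.6 kcal/mol at B3LYP-D3(BJ)/def2-TZVP, 19.4 kcal/mol at ωB97X-D/def2-TZVP and 17.8 kcal/mol at ωB97M-V/def2-TZVP.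

Let us go through these one at a time: with B3LYP-D3(BJ)/def2-SVP as the reference, B3LYP-D3(BJ)/6-31G(d)//B3LYP-D3(BJ)/def2-SVP moves the barrier, counted from the separated molecules, by no more than 0.6 kcal/mol, in electronic energy in the gas phase: the two values count as about the same. Next, with B3LYP-D3(BJ)/def2-SVP as the reference, B3LYP-D3(BJ)/def2-TZVP//B3LYP-D3(BJ)/def2-SVP gives a barrier, counted from the separated molecules, that is 3.4 kcal/mol higher, in electronic energy in the gas phase. Finally, with B3LYP-D3(BJ)/def2-SVP as the reference, ωB97X-D/def2-TZVP//B3LYP-D3(BJ)/def2-SVP gives a barrier, counted from the separated molecules, that is 7.2 kcal/mol higher, in electronic energy in the gas phase.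

Where does the step lead?

The path ends with a reaction energy that comes to -54.6 kcal/mol between the minima at the two ends of the path, in electronic energy at ωB97M-V/def2-TZVP//B3LYP-D3(BJ)/def2-SVP in the gas phase.

The geometry's own method gives a reaction energy that comes to -51.5 kcal/mol between the minima at the two ends of the path, in electronic energy at B3LYP-D3(BJ)/def2-SVP in the gas phase.

The full step has a reaction energy that comes to -59.2 kcal/mol between the separate, relaxed molecules of the two sides, in electronic energy at ωB97M-V/def2-TZVP//B3LYP-D3(BJ)/def2-SVP in the gas phase.

The blind forecast of -48.0 kcal/mol for the reaction energy in electronic energy between the separate, relaxed molecules of the two sides at ωB97M-V/def2-TZVP//B3LYP-D3(BJ)/def2-SVP in the gas phase turned out 11.2 kcal/mol too high.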